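Which bonds change in `C[C@@:9]1(c2ccncc2)[CH2:2][C:7](=O)[O:3]1>>C[C:9](c1ccncc1)=[CH2:2].O=[C:7]=[O:3]`, and what do two kinds of calculation give for the barrier of this step? As drawn, from left to right, this step is a loss of carbon dioxide from a beta-lactone ([2+2] cycloreversion to an alkene).

The bonds to be broken are C2-C7 and C9-O3; these two bonds share no atom and lie on opposite sides of the four-membered ring, whose atoms run C9, C2, C7, O3. No bond forms between atoms that are unbonded in the reactant. The other two ring bonds stay in place and change in order: C2-C9 rises to a double bond, and O3-C7 rises to a double bond.

The reactant `C[C@@:9]1(c2ccncc2)[CH2:2][C:7](=O)[O:3]1` is neutral, with no formal charge on any atom. C9 is a quaternary stereocentre: beyond its ring bonds to C2 and O3 it bears a methyl group and a pyridine ring, attached through the ring carbon opposite the nitrogen. C2 is a methylene carbon between C9 and C7 and carries two hydrogens. C7 is the carbonyl carbon of the ring, joined to C2 and O3 and doubly bonded to an oxygen outside the ring. O3 is the ring oxygen, with C7 and C9 as its only neighbours. The pyridine nitrogen bears no substituent, and no bond of the pyridine ring or the methyl group changes.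

The one reactant gives two neutral molecules. In `[CH2:2]=[C:9](C)c1ccncc1` the new carbon-carbon double bond joins C9, which keeps the methyl group and the pyridine ring and is no longer a stereocentre, to C2, now a methylene end. In `O=[C:7]=[O:3]` C7 bears two doubly bonded oxygens, O3 and the former carbonyl oxygen.

Gas phase, electronic energies, barriers from the reactant at its lowest located minimum; the geometries come from B3LYP-D3(BJ)/def2-SVP.

Between B3LYP/def2-SVP and B3LYP-D3(BJ)/def2-SVP this step's barrier moves by -0.8 kcal/mol: from 34.6 kcal/mol to 33.8 kcal/mol.

In its class, 167 steps computed alike, the same change comes to -0.8 kcal/mol in the median and to between -1.3 kcal/mol and -0.5 kcal/mol in eight of ten: this step lies inside that span.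

A next step of this class computed alike: its barrier at B3LYP/def2-SVP plus the class's median, give or take 0.5 kcal/mol, is what to expect at B3LYP-D3(BJ)/def2-SVP: it held in eight of ten or more of these steps.

On this step itself 34.6 kcal/mol with the median added gives 33.8 kcal/mol, 0.0 kcal/mol from the 33.8 kcal/mol at B3LYP-D3(BJ)/def2-SVP: within that allowance; taken as it is, the barrier at B3LYP/def2-SVP misses that at B3LYP-D3(BJ)/def2-SVP by 0.8 kcal/mol; this step is itself among the 167 steps counted.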